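Let us start with what stands on the board. The first molecule is `[cH:2]1[cH:1][cH:8]o[cH:5]1`, furan, a five-membered ring with one oxygen. Going round from the oxygen we meet C8, C1, C2 and C5, and then we are back at the oxygen. So C8 and C5 stand next to the oxygen, and each carries one hydrogen and no other group. The second molecule is `O=C/[CH:3]=[CH:4]/C(F)(F)F`, a trans alkene with the two carbons C3 and C4. C3 carries the formyl group, C4 carries the trifluoromethyl group, and each of the two also keeps one hydrogen.

Now we join them. C3 meets C8 and C4 meets C5, so two bonds form, C8-C3 and C5-C4. C3-C4 drops to a single bond. C8-C1 and C2-C5 drop to single bonds, and C1-C2 rises to a double bond. The oxygen stays in place as a bridge between C8 and C5.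

That gives us a fork with one list of bonds and two names. Endo leads to `O=C[C@@H:3]1[C@@H:4](C(F)(F)F)[C@@H:5]2[CH:2]=[CH:1][C@H:8]1O2`, and exo leads to `O=C[C@H:3]1[C@H:4](C(F)(F)F)[C@@H:5]2[CH:2]=[CH:1][C@H:8]1O2`. Set side by side, these two products carry opposite configurations at C3 and C4 and the same configurations at C8 and C5. On each path the reacting atoms form a ring of six atoms at the transition state, and the formyl group is s-cis to the reacting C3-C4 double bond on both.

What would one expect from the structures alone? The forecaster reasoned that on the endo path the formyl group would lie beneath the furan ring. It reasoned that the carbonyl carbon would overlap there with the developing pi system. The forecaster thought that on the exo path the trifluoromethyl group would take that place and bring only repulsion. The forecaster expected that the endo path would have the lower barrier.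

Unless something else is named, an energy here is an electronic energy at ωB97M-V/def2-TZVP on geometries from B3LYP-D3(BJ)/def2-SVP in the gas phase, and a barrier is counted from the separated molecules. The blind forecast that the endo path would have the lower barrier does not hold: the barrier in electronic energy above the separated molecules at ωB97M-V/def2-TZVP//B3LYP-D3(BJ)/def2-SVP in the gas phase on the exo path, 14.5 kcal/mol, and that on the endo path, 14.9 kcal/mol, are about the same.

Let us walk each path up to its saddle point and look at the two bonds that form there. The bond orders are of Wiberg's kind, in the IAO basis, at B3LYP-D3(BJ)/def2-SVP. On the endo path the optimised structure has 2.48 Å for C8-C3 and 1.91 Å for C5-C4 at the endo transition state. At the endo transition state, C8-C3 is less advanced than C5-C4. Turning to the exo path, the calculation finds 2.38 Å for C8-C3 and 1.93 Å for C5-C4 at the exo transition state. At the exo transition state, C8-C3 is less advanced than C5-C4. Where do these structures stand along their paths? The transition state is central in both paths.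

Now we put the two barriers next to each other. In the calculation, the barrier in electronic energy above the separated molecules at ωB97M-V/def2-TZVP//B3LYP-D3(BJ)/def2-SVP in the gas phase of the endo path and that of the exo path lie 0.4 kcal/mol apart, which counts as about the same. The exo path and the endo path lie too close to name a winner.

Where do the two saddle points differ in shape? We go back to the bond between the furan carbon C8 and the formyl-bearing carbon C3. C8-C3 at the exo transition state, 2.38 Å, is shorter than that bond at the endo transition state, 2.48 Å. For the rest of what we can compare at these two structures, the two paths are about the same in the C5-C4 distance, the share of its change in bond order that C8-C3 has made and the share of its change in bond order that C5-C4 has made, all at the transition state.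

What does the calculation give for the two products we drew at the start? The reaction energy in electronic energy between the separate, relaxed molecules of the two sides at ωB97M-V/def2-TZVP//B3LYP-D3(BJ)/def2-SVP in the gas phase on the exo path, -15.3 kcal/mol, and that on the endo path, -15.5 kcal/mol, are about the same. For the two saddle points themselves, the calculation adds a last comparison: the barrier in electronic energy above the separated molecules at B3LYP-D3(BJ)/def2-SVP in the gas phase on the exo path, 10.1 kcal/mol, and that on the endo path, 10.0 kcal/mol, are about the same.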